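What can be read off the drawings before any number is asked for? The one reactant is `C=CC`, labelled `C=[CH:8]C`. Its C8 is one end of the double bond and carries a methyl group and the hydrogen H8. The other reactant is `CC(N)=O`, labelled `C[C:9](=O)[NH2:1]`. Its C9 is a carbonyl carbon that carries a methyl group, the oxygen and the amino nitrogen N1. The products are `C=[C:8](C)[C:9](C)=O` and `[NH3:1]`. Four bonds are involved. C9-C8 forms and N1-H8 forms. C8-H8 breaks and C9-N1 breaks. The reacting atoms C8, H8, N1 and C9 make up a ring of four atoms at the transition state.

What would one expect from that alone? The forecaster reasoned that nothing assists the exchange and that two strong bonds must be given up. It reasoned that the hydrogen would have to pass at a sharp angle between its two partners in so small a ring. The forecaster judged that the overall step should be roughly thermoneutral, so the cost would lie in the ring and the barrier should be among the highest of thermal steps. For the sequence, the forecaster pictured the carbonyl carbon drawing in the alkene carbon at the outset, and it expected the hydrogen to move only in a second phase. Within that transfer the forecaster expected the hydrogen to detach from carbon before nitrogen could bind it. The forecaster concluded that the transition state would be late and that the path would run in two stages over one saddle.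

Before any of this can be tested, two conventions have to be known. For the energies, barriers are counted from the complex of the two partners; unless something else is named they are given in electronic energy, in the gas phase, at B3LYP-D3(BJ)/def2-SVP. For the bonds, charges are IAO charges and bond orders are Wiberg bond orders in the IAO basis.

Where do the four atoms stand at the reactant end of the path? The thing to look at is the distance between the two carbons and how close H8 is to nitrogen: at 1% of the stretch of the path in which the bonds change the electronic energy at B3LYP-D3(BJ)/def2-SVP in the gas phase is 18.7 kcal/mol above the complex of the two partners, with C9-C8 at 2.54 Å (bond order 0.02), N1-H8 at 1.85 Å (0.04), C8-H8 at 1.07 Å (0.88), C9-N1 at 1.41 Å (1.11).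

How high is the top? The path's own summit is a 74.3 kcal/mol barrier in electronic energy above the complex of the two partners at B3LYP-D3(BJ)/def2-SVP in the gas phase. A second level on the same geometry yields a 78.4 kcal/mol barrier in electronic energy above the complex of the two partners at ωB97M-V/def2-TZVP//B3LYP-D3(BJ)/def2-SVP in the gas phase. On the height, the blind forecast of 75.0 kcal/mol for the barrier in electronic energy above the complex of the two partners at B3LYP-D3(BJ)/def2-SVP in the gas phase lies 0.7 kcal/mol over the calculated value and counts as a hit.

Where on the path is that summit? In the calculation, the transition state lies at 41% of the stretch of the path in which the bonds change. As to its position, the blind forecast that the transition state would be late does not hold: judged by how far the bond changes have come, the transition state is central.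

What do the two bonds to hydrogen do relative to each other? For the one, C8-H8 reaches half of its change at 38% of the stretch of the path in which the bonds change; for the other, N1-H8 reaches half of its change at 40% of that stretch. The blind forecast that C8-H8 would change before N1-H8 along the path stays open: the calculation does not settle it.

What remains to be done beyond the summit? The atoms to watch now are C9 and N1, and where H8 has ended up: at 77% of the stretch of the path in which the bonds change the electronic energy at B3LYP-D3(BJ)/def2-SVP in the gas phase is 36.6 kcal/mol above the complex of the two partners, with C9-C8 at 1.70 Å (bond order 0.86), N1-H8 at 1.02 Å (0.91), C8-H8 at 2.40 Å (0.01), C9-N1 at 1.87 Å (0.39).

Is there a break in the path between two phases? Concerning the profile as a whole, the blind forecast that the path would run in two stages does not hold: the path has a single stage.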